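The fluoro member: `[CH3:1][OH:5].FC[CH:9]=[O:2]>>[CH2:1]=[O:5].FC[CH2:9][OH:2]`

The difluoromethyl member: `[CH3:1][OH:5].FC(F)C[CH:9]=[O:2]>>[CH2:1]=[O:5].FC(F)C[CH2:9][OH:2]`

As drawn, from left to right, either reaction is an uncatalysed transfer of two hydrogens from an alcohol to a carbonyl group.

One swap separates the two: on the carbon next to C9, the fluoro member carries a fluorine and the difluoromethyl member carries a difluoromethyl group. That carbon is bonded to C9, and none of its own bonds forms or breaks. The alcohol in both is methanol, with C1 its carbon, O5 its oxygen, H1 on C1 and H5 on O5. The other molecule is an aldehyde with carbonyl carbon C9 and carbonyl oxygen O2: fluoroacetaldehyde in the fluoro member, a difluoropropanal in the difluoromethyl member. Same bond changes in both: H1-C9 and H5-O2 form, H1-C1 and O5-H5 break. C1-O5 rises to a double bond and C9-O2 drops to a single bond. Products: formaldehyde, plus a fluoroethanol in the fluoro member or a difluoropropanol in the difluoromethyl member.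

All barriers here are electronic energies in the gas phase; no structure is optimised anew for either level: the geometries are those of B3LYP-D3(BJ)/def2-SVP; two barriers that lie 1.0 kcal/mol or less apart count as too close to call; for either member a barrier is the height above the separated molecules.

For the fluoro member the barrier at B3LYP-D3(BJ)/def2-SVP is 19.6 kcal/mol, for the difluoromethyl member it is 20.5 kcal/mol; at 0.9 kcal/mol apart the two are too close to call.

At B3LYP-D3(BJ)/def2-TZVP, the fluoro member has a barrier of 25.0 kcal/mol and the difluoromethyl member one of 26.1 kcal/mol: the fluoro member has the lower barrier, by 1.1 kcal/mol.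

The change from B3LYP-D3(BJ)/def2-SVP to B3LYP-D3(BJ)/def2-TZVP moves the fluoro member's barrier by +5.4 kcal/mol and the difluoromethyl member's by +5.6 kcal/mol: the gap (the difluoromethyl member's barrier less the fluoro member's) goes from +0.9 kcal/mol to +1.1 kcal/mol and so moves by 0.2 kcal/mol.

Across 250 counted pairs of 226 reactions in this class, a barrier's move has a median size of 5.5 kcal/mol, a gap's move one of 0.4 kcal/mol, and eight of ten gaps move by no more than 0.8 kcal/mol; of the 136 pairs whose gap is called at B3LYP-D3(BJ)/def2-SVP, the order at B3LYP-D3(BJ)/def2-TZVP is the same in 104, the reverse in none and too close to call in 32; this pair is one of those counted.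

For a further pair of this class, the gap at B3LYP-D3(BJ)/def2-TZVP is estimated as the gap at B3LYP-D3(BJ)/def2-SVP, plus or minus 0.8 kcal/mol in eight cases of ten; a barrier by itself moves by 5.5 kcal/mol in the median, at least twice as far as a gap (0.4 kcal/mol); these numbers leave aside how near either level comes to the truth.

The gap of this pair moves by 0.2 kcal/mol, which lies within the 0.8 kcal/mol that covers eight cases of ten; too close to call at B3LYP-D3(BJ)/def2-SVP, the pair's order is called at B3LYP-D3(BJ)/def2-TZVP: the fluoro member has the lower barrier.

How often such an estimate holds was counted on some computed cases of the class; for further cases it may hold less often.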